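Every bond survives the step in the pair taken up here, and each end is drawn exactly as its start, with the same atoms joined in the same order. The only change is the direction in which a ring faces its neighbour. The discussion opens with `CO[C:5](=O)[c:2]1ccc[cH:3][c:6]1-[n:8]1[c:4]([NH2:1])c(C#N)c(-c2ccc(N(C)C)cc2)c[c:7]1=O`, molecule A, in which a pyridone ring is carried on a benzene ring through N8-C6. Beside it stands `O=C(Nc1ccc2ccccc2n1)c1n[n:14][n:16](-[c:10]2[c:13]([C:11](=O)[NH2:18])ccc[cH:17]2)[c:15]1[CH3:12]`, molecule B, in which a triazole ring is carried on a benzene ring through N16-C10. In each the step is a biaryl-type turn through the plane. At the moving part the drawings are alike in outline: each axis runs from a ring nitrogen to a benzene carbon. They part in the ring on the nitrogen side, pyridone against triazole, and in the group on the benzene side, a methyl ester at C5 against a primary amide at C11. A neural network potential named OrbMol v2 provided both geometries and energies.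

The neighbours of each axis come next, beginning with the pyridone case. Around N8-C6 of molecule A, C2 bears an acyl carbon, C3 bears a hydrogen, C4 bears an amino group and C7 bears a carbonyl oxygen. Going through the plane brings C4 of molecule A past C3 and C7 past C2. The amino nitrogen holds H1, and C3 holds H3. Where C4 of molecule A passes C3, H1···H3 closes to 2.19 Å at the top of the barrier. In the starting form the twist of one ring against the other of molecule A is about 80°, at the top of the barrier 12°, in the final form about 80°. The group joined through C5-C2 of molecule A turns as well.

The triazole case offers a different set of neighbours. Next to the axis of molecule B, C15 bears a methyl group, N14 is bare, C13 bears an acyl carbon and C17 bears a hydrogen. In the flat form of molecule B C15 lines up with C17, and N14 with C13. The methyl group on C15 holds H12, and C17 holds H17. At the top of the barrier, where C15 of molecule B meets C17, H12···H17 is down to 2.07 Å, and where N14 of molecule B passes C13, N14···C11 closes to 2.61 Å at the top of the barrier. The twist of one ring against the other of molecule B is about 80° in the starting form, 3° at the top of the barrier and about 65° in the final form. At the top of the barrier the torsion C15-N16-C10-C13 of molecule B comes to 177°. N16-C10 of molecule B keeps the value 1.43 Å from start to end. The group joined through C13-C11 of molecule B turns as well.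

With the geometries in hand, the energies can be read. The measure is gas-phase electronic energy, from the first minimum. The profiles give a climb of 26.3 kcal/mol to the saddle point for molecule A and a saddle point 8.6 kcal/mol above the start for molecule B. Each barrier comes from one starting conformer only. The end minus the start of molecule A comes to 0.0 kcal/mol, and the two count as level. The step of molecule B ends 1.4 kcal/mol above its start, which leaves 7.2 kcal/mol for the reverse step of molecule B.

The barrier of molecule A is 17.7 kcal/mol higher than that of molecule B. That gap is a single figure for the whole of each structure, and the pair is set side by side on that footing. These molecules differ in more than the groups beside the axis. The pyridone ring also carries a nitrile and a dimethylaminophenyl ring, and the triazole ring an amide leading to a quinoline ring. The potential approximates ωB97M-V with def2-TZVPD. Every figure above, for both molecules, rests on that same treatment. A single way over the top was located per molecule, and others may exist.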